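Take the bonds that have to be made and broken, label by label, in this reaction: `COC(=O)[c:4]1c(=O)o[cH:7][cH:3][cH:8]1.c1cc([CH:1]=[CH2:6])cs1>>COC(=O)[C@:4]12C(=O)O[C@H:7]([CH:3]=[CH:8]1)[C@@H:1](c1ccsc1)[CH2:6]2`. As drawn, from left to right, this step is a Diels-Alder reaction of a 2-pyrone with an alkene.

Which bonds are made? Two: C4-C6 and C7-C1. And which are broken? As drawn, every bonded pair of atoms stays bonded, and four bonds change their order.

What are you looking at on the left? One molecule is a six-membered ring of five carbons and one oxygen. Going round it from C4, you meet the ring carbonyl carbon, the ring oxygen, C7, C3 and C8, and then C4 again. The carbonyl carbon and the oxygen make this ring a cyclic ester, and a methyl ester group stands on C4. Two double bonds are drawn in the ring, C4-C8 and C3-C7, with the single bond C8-C3 between them. C7, C3 and C8 each carry one hydrogen.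

The other molecule is a thiophene ring carrying a vinyl group. C1 is the vinyl carbon bonded to the thiophene ring, and it carries one hydrogen. C6 is the methylene end, with two hydrogens.

So which end meets which? C4, with its ester group, is joined to the methylene end C6. C7, next to the ring oxygen, is joined to C1, the carbon with the thiophene ring. C4-C8 drops to a single bond, C3-C7 drops to a single bond, and C6-C1 drops to a single bond. C8-C3 rises to a double bond.

What is new in the product? A six-membered carbon ring closes through C4, C8, C3, C7, C1 and C6, with C8-C3 as its double bond. The carbonyl carbon and the ring oxygen now form a two-atom bridge from C4 to C7. C4 bears four carbons, and C7 bears the oxygen, one hydrogen, C3 and C1.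

Counted from the separated molecules; in this class two molecules meet at the saddle point; all at B3LYP-D3(BJ)/def2-SVP, geometries and harmonic frequencies too, as ideal gases at 298.15 K and 1 atm each. A Gibbs free energy of activation adds to the electronic barrier the changes in zero-point energy, thermal enthalpy and, times minus the temperature, entropy. This reaction's barrier: 14.8 kcal/mol in electronic energy, 30.2 kcal/mol in free energy; the correction is +15.4 kcal/mol. The entropy term alone comes to +14.7 kcal/mol: at the saddle point two molecules move as one unit, and free motion has turned into vibration. Over 34 counted reactions of the class: a median of +15.5 kcal/mol, +14.8 kcal/mol to +16.1 kcal/mol for four in five; here it lies inside that range. What to try on a further reaction of the class: add 15.5 kcal/mol, allow a margin of 0.7 kcal/mol; at least four cases in five stayed inside that. Here: 30.3 kcal/mol by the sum, 30.2 kcal/mol by the calculation: 0.1 kcal/mol apart, inside the margin.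

How often such an estimate holds was counted on some computed cases of the class; for further cases it may hold less often.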